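Which bonds change in the step `C/[C:3](O)=[C:9](C)\[CH:4]=[CH:8]/N>>C[C@:3]1(O)[C@@H:8](N)[CH:4]=[C:9]1C`, and what barrier does the calculation give for it? The bond to be made is C3-C8, between the two ends of the diene; C3-C9 drops to a single bond, C9-C4 rises to a double bond and C4-C8 drops to a single bond. The steps classed with this one are steps that start from one molecule, taken from a public data set and computed anew; they share one pattern of bonds with it: a carbon-carbon bond forms, a carbon-carbon single bond becomes a double bond and two carbon-carbon double bonds become single bonds. For the class it counts which bonds change and which of them share an atom, nothing else in the molecule; no member has more than 10 non-hydrogen atoms. The reactant is a neutral open-chain diene of eight non-hydrogen atoms, with a backbone that runs C3, C9, C4, C8. C3, at one end, carries a methyl group and a hydroxyl group; C9 carries a methyl group; C4 carries one hydrogen; C8, at the other end, carries one hydrogen and an amino group. Across the C4-C8 double bond the amino group stands cis to C9, and across the C3-C9 double bond the methyl group on C3 stands cis to C4. The product is a cyclobutene, a ring of four carbons that the open chain lacked. The hydroxyl group and the amino group now stand on neighbouring ring carbons, C3 and C8, and both of these atoms are stereocentres. Barriers from the minimum at the reactant end of the path, in electronic energy, in the gas phase, on geometries optimised at B3LYP-D3(BJ)/def2-SVP. From B3LYP/def2-SVP to B3LYP-D3(BJ)/def2-SVP this step's barrier goes from 46.7 kcal/mol to 46.3 kcal/mol: by -0.4 kcal/mol. For that change the class's median is -0.5 kcal/mol over 388 steps computed alike; eight of ten lie between -1.2 kcal/mol and +0.1 kcal/mol; this step lies inside that span. Between B3LYP/def2-SVP and B3LYP-D3(BJ)/def2-SVP the class's median move is small, -0.5 kcal/mol: on a next step of this class computed alike it is the allowance that counts: 0.7 kcal/mol around the barrier at B3LYP/def2-SVP with the median added, as in eight of ten or more of these steps. For this step the sum of 46.7 kcal/mol and the median is 46.2 kcal/mol; the barrier at B3LYP-D3(BJ)/def2-SVP is 46.3 kcal/mol, 0.1 kcal/mol away, within the allowance; without the median the distance is 0.4 kcal/mol. The 388 steps counted include this step.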